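`C/[C:2](C1CCCC1)=[S+:7]\[O-:4].FC(F)(F)[C:9]#[CH:6]`

What does changing the group on C2 from cyclopentyl to 4-nitrophenyl do to this addition to the alkyne?

Let's begin with the drawings. In `C/[C:2](=[S+:7]\[O-:4])C1CCCC1` and in `C/[C:2](=[S+:7]\[O-:4])c1ccc([N+](=O)[O-])cc1`, C2 carries a methyl group and the varied group, and it is double-bonded to S7, which carries O4. The partner, `[CH:6]#[C:9]C(F)(F)F`, has a trifluoromethyl group on C9 and a hydrogen on C6. Two bonds form, C2-C6 and O4-C9. C2-S7 drops to a single bond, and the triple bond C6-C9 ends up as a double bond in the new ring. The varied group sits directly on C2, an atom that gains a bond.

From the structures one would expect the alkyne to draw electrons from the filled orbital of the other molecule. Whatever drains C2 should then raise the barrier. The forecaster reasoned that the nitro group would pull electron density through the ring and out of C2. The forecaster thought that the ring would also lose its conjugation with the carbon-sulfur double bond as C2 became tetrahedral. The cyclopentyl group should have no such conjugation to lose. The forecaster concluded that the cyclopentyl member would have the lower barrier and would lie below the other by a definite gap.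

Barriers are counted from the separated molecules; unless something else is named they are given in electronic energy, in the gas phase, at ωB97M-V/def2-TZVP//B3LYP-D3(BJ)/def2-SVP. The blind forecast that the cyclopentyl member would have the lower barrier does not hold: the barrier in electronic energy above the separated molecules at ωB97M-V/def2-TZVP//B3LYP-D3(BJ)/def2-SVP in the gas phase for the 4-nitrophenyl member, 20.0 kcal/mol, is lower than that for the cyclopentyl member, 21.2 kcal/mol. On the size of the gap, the blind forecast of 3.0 kcal/mol for the gap by which the cyclopentyl member would lie below the other, both barriers taken in electronic energy above the separated molecules at ωB97M-V/def2-TZVP//B3LYP-D3(BJ)/def2-SVP in the gas phase, came out 4.2 kcal/mol too large. Going from one member to the other, the barrier in electronic energy above the separated molecules at ωB97M-V/def2-TZVP//B3LYP-D3(BJ)/def2-SVP in the gas phase of the 4-nitrophenyl member lies 1.2 kcal/mol below that of the cyclopentyl member.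

Now let's look at each transition state. Charges are IAO charges and bond orders are Wiberg bond orders in the IAO basis, at B3LYP-D3(BJ)/def2-SVP. The transition state is early in both members. Taking the new bond at C2 and then its partner O4-C9, the two members are about the same in the share of its change in bond order that C2-C6 has made, the share of its change in bond order that O4-C9 has made, the charge on C2, the charge on C6 and the charge on C9, all at the transition state. O4 has a charge of -0.69 e on O4 at the transition state of the cyclopentyl member, set against a charge of -0.67 e on O4 at the transition state of the 4-nitrophenyl member.

The step ends with the ring closed, and the reaction energy in electronic energy between the separate, relaxed molecules of the two sides at ωB97M-V/def2-TZVP//B3LYP-D3(BJ)/def2-SVP in the gas phase for the 4-nitrophenyl member, -52.0 kcal/mol, is higher than that for the cyclopentyl member, -54.9 kcal/mol. For comparison, the barrier in electronic energy above the separated molecules at B3LYP-D3(BJ)/def2-SVP in the gas phase for the cyclopentyl member, 11.6 kcal/mol, and that for the 4-nitrophenyl member, 11.3 kcal/mol, are about the same.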